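`CO[C:1]([CH:6]=[CH2:7])=[CH2:3].C/[N:9]=[CH:4]/C1CC1`

Notes on this step, structures first. C1 carries the methoxy group and sits between the methylene end C3 and the vinyl carbon C6, which ends in the methylene C7. In the partner, N9 carries a methyl group and C4 carries a cyclopropyl group. Drawn out, the step is `CO[C:1]([CH:6]=[CH2:7])=[CH2:3].C/[N:9]=[CH:4]/C1CC1>>CO[C:1]1=[CH:6][CH2:7][C@@H:4](C2CC2)[N:9](C)[CH2:3]1`.

The step drawn here, read from left to right, is a hetero-Diels-Alder reaction of a diene with a heterodienophile.

Two bonds form, C7-C4 and C3-N9, and the reacting atoms make a ring of six atoms at the exo transition state. C4-N9 drops to a single bond. C1-C3 and C7-C6 each drop to a single bond, and C6-C1 rises to a double bond.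

The forecaster pictured a neutral, unactivated imine. The forecaster reasoned that the methyl group on N9 would withdraw no electrons. It thought the cyclopropyl group on C4 would be a weak donor. The forecaster concluded that such an imine would be a poor dienophile. It expected a barrier above that of an activated imine. The forecaster reasoned that trading pi bonds for sigma bonds would make the step strongly exothermic. It expected the lost conjugation of the diene to lessen that gain somewhat.

Time for energies. Unless the sentence names something else, read every energy as electronic energy at ωB97M-V/def2-TZVP on geometries from B3LYP-D3(BJ)/def2-SVP in the gas phase and every barrier as measured from the separated molecules. Starting from the bare electronic energy, the step has a barrier that comes to 30.6 kcal/mol in electronic energy above the separated molecules at ωB97M-V/def2-TZVP//B3LYP-D3(BJ)/def2-SVP in the gas phase. The blind forecast of 27.0 kcal/mol for the barrier in electronic energy above the separated molecules at ωB97M-V/def2-TZVP//B3LYP-D3(BJ)/def2-SVP in the gas phase lies 3.6 kcal/mol under the calculated value.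

The same saddle point comes in other kinds of energy. Zero-point energy brings a barrier that comes to 32.1 kcal/mol in electronic energy with zero-point energy above the separated molecules at ωB97M-V/def2-TZVP//B3LYP-D3(BJ)/def2-SVP in the gas phase. Enthalpy brings a barrier that comes to 31.3 kcal/mol in enthalpy above the separated molecules at ωB97M-V/def2-TZVP//B3LYP-D3(BJ)/def2-SVP in the gas phase. Free energy brings a barrier that comes to 45.3 kcal/mol in free energy (harmonic, 1 atm) above the separated molecules at ωB97M-V/def2-TZVP//B3LYP-D3(BJ)/def2-SVP in the gas phase.

The treatment of low modes after Grimme gives each vibration an entropy between that of a harmonic oscillator and that of a free rotor, closer to the rotor the softer the vibration, while zero-point energy and enthalpy stay harmonic. With that treatment the step shows a barrier that comes to 46.0 kcal/mol in free energy (low modes after Grimme, 1 atm) above the separated molecules at ωB97M-V/def2-TZVP//B3LYP-D3(BJ)/def2-SVP in the gas phase. Changing the standard state brings a barrier that comes to 43.4 kcal/mol in free energy (harmonic, 1 M) above the separated molecules at ωB97M-V/def2-TZVP//B3LYP-D3(BJ)/def2-SVP in the gas phase, alongside a barrier that comes to 44.1 kcal/mol in free energy (low modes after Grimme, 1 M) above the separated molecules at ωB97M-V/def2-TZVP//B3LYP-D3(BJ)/def2-SVP in the gas phase.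

Now the level of theory, with the geometries kept. Level after level on the same structures (the saddle point and the minima on both sides, from B3LYP-D3(BJ)/def2-SVP), the barrier in electronic energy above the separated molecules in the gas phase reads 24.1 kcal/mol at B3LYP-D3(BJ)/def2-SVP, 34.7 kcal/mol at B3LYP/6-31G(d), 22.0 kcal/mol at PBE0-D3(BJ)/def2-SVP and 30.6 kcal/mol at ωB97M-V/def2-TZVP. The shifts against the geometry's own level come next. In electronic energy in the gas phase, the change from B3LYP-D3(BJ)/def2-SVP to B3LYP/6-31G(d)//B3LYP-D3(BJ)/def2-SVP raises the barrier, counted from the separated molecules, by 10.6 kcal/mol. In electronic energy in the gas phase, the change from B3LYP-D3(BJ)/def2-SVP to PBE0-D3(BJ)/def2-SVP//B3LYP-D3(BJ)/def2-SVP lowers the barrier, counted from the separated molecules, by 2.1 kcal/mol.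

Continuum solvent models come last, in two pairs. The barrier, counted from the separated molecules, rises by 1.6 kcal/mol on the way from the gas phase into a conductor-like polarizable continuum model of acetonitrile, at B3LYP-D3(BJ)/def2-SVP, in electronic energy, and the barrier, counted from the separated molecules, rises by 1.1 kcal/mol on the way from the gas phase into the SMD (solvation model based on density) continuum model of acetonitrile, at B3LYP-D3(BJ)/def2-SVP, in electronic energy. In the second pair, the barrier, counted from the separated molecules, moves by 0.9 kcal/mol on the way from the gas phase into a conductor-like polarizable continuum model of toluene, at B3LYP-D3(BJ)/def2-SVP, in electronic energy: the two values count as about the same, and the barrier, counted from the separated molecules, moves by 0.7 kcal/mol on the way from the gas phase into the SMD (solvation model based on density) continuum model of toluene, at B3LYP-D3(BJ)/def2-SVP, in electronic energy: the two values count as about the same.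

Now where the step leads. The path has a reaction energy of -18.4 kcal/mol in electronic energy between the minima at the two ends of the path at ωB97M-V/def2-TZVP//B3LYP-D3(BJ)/def2-SVP in the gas phase. It also shows a reaction energy of -16.8 kcal/mol in electronic energy between the minima at the two ends of the path at B3LYP-D3(BJ)/def2-SVP in the gas phase. The step has a reaction energy of -31.7 kcal/mol in electronic energy between the separate, relaxed molecules of the two sides at ωB97M-V/def2-TZVP//B3LYP-D3(BJ)/def2-SVP in the gas phase. The blind forecast of -35.0 kcal/mol for the reaction energy in electronic energy between the separate, relaxed molecules of the two sides at ωB97M-V/def2-TZVP//B3LYP-D3(BJ)/def2-SVP in the gas phase lies 3.3 kcal/mol under the calculated value.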